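Which bonds have to be made and broken in `CCC(=O)c1cc[n:4]cc1.C[C:7](=[O:3])[O:8][OH:2]>>CCC(=O)c1cc[n+:4]([O-:2])cc1.C[C:7]([OH:3])=[O:8]`?

The step drawn here, read from left to right, is an oxidation of a pyridine at nitrogen to its N-oxide by a peracid.

Two bonds form, N4-O2 and H2-O3, and two break, O2-H2 and O2-O8.

What are the two molecules that meet? One is a pyridine ring of six atoms, five carbons and N4, with a propanoyl group on the ring carbon opposite N4: a ketone whose carbonyl carbon is joined to the ring on one side and to an ethyl group on the other. N4 has two ring carbons as neighbours and carries no hydrogen and no charge. The other is peracetic acid, in which C7 bears a methyl group, a double bond to O3 and a single bond to O8, and the chain runs on from O8 through O2 to H2.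

What becomes of O2? It leaves O8 and H2 and is bound to N4 alone in the product, with a formal negative charge on O2 and a formal positive charge on N4.

What becomes of the rest of the peracid? H2 passes from O2 to O3. C7-O3 drops to a single bond and O8-C7 rises to a double bond. The second product is acetic acid, with O3 as its hydroxyl oxygen and O8 as its carbonyl oxygen.

Every barrier here is an electronic energy at B3LYP-D3(BJ)/def2-SVP; nothing was optimised in a solvent model: the gas-phase geometries are kept, and the energy in such a model is computed on them as they are; a barrier is counted from the separated molecules. For this step the calculation gives a barrier of 15.0 kcal/mol in the gas phase and of 10.5 kcal/mol in a conductor-like polarizable continuum model of acetonitrile; the shift with the change of medium is -4.5 kcal/mol. Taking the 56 counted steps of the class together, a median shift of -4.6 kcal/mol is found, and a span of -5.3 kcal/mol to -3.6 kcal/mol for eight of ten; this step belongs to those counted and lies within that span. When a further step of the class is taken up, to get the barrier in the conductor-like model of acetonitrile, take 4.6 kcal/mol off the one in the gas phase, the margin being 1.0 kcal/mol, the farthest that the span runs from its median; the margin is on the shift alone, not on how true the continuum model is. On the present step 15.0 kcal/mol less 4.6 kcal/mol comes out at 10.4 kcal/mol, beside 10.5 kcal/mol computed in the conductor-like model of acetonitrile, so that 0.1 kcal/mol lies between the two, inside the margin; without the 4.6 kcal/mol of the rule the gap is 4.5 kcal/mol.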